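Look at the two drawings with me before any number comes up. In the first reaction, `CC(C)(N)[N:5]=[C:8]=O.C=[CH:1]C>>C=[C:1](C)[C:8](=O)[NH:5]C(C)(C)N`, propene meets an isocyanate, and you can read the changes straight off the labels. C8-C1 forms. N5-H1 forms. C1-H1 breaks. The product is one molecule, an amide whose nitrogen N5 now carries the former H1. At the saddle point the reacting atoms form a ring of four atoms.

What is changed in the second reaction, `CC(O)(O)[N:5]=[C:8]=O.C=[CH:1]C>>C=[C:1](C)[C:8](=O)[NH:5]C(C)(O)O`? Only the group on N5. In the one isocyanate, `CC(C)(N)[N:5]=[C:8]=O`, the carbon bonded to N5 carries two methyl groups and an amino group. In the other, `CC(O)(O)[N:5]=[C:8]=O`, that carbon carries one methyl group and two hydroxyl groups. The varied group stands directly on N5, an atom that receives a new bond, and the atoms that differ lie one carbon further out. Propene is the same in both.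

What would you expect from the structures alone? The forecaster reasoned that the alkene supplies electrons and that the isocyanate takes them up. It reasoned that two oxygens should pull electron density through the saturated carbon, and that C8 would become a better target for C1. The forecaster thought the hydroxyl groups might also steady negative charge building up at the saddle point. The forecaster argued that the methyl groups release electrons, and that the single amino nitrogen should withdraw less and could even feed density toward the isocyanate. The forecaster therefore expected the 1,1-dihydroxyethyl member to have the lower barrier. It expected a moderate gap, since the substituent would act through a saturated carbon.

A word on conventions: the level is B3LYP-D3/TZVP in the gas phase and the energies are given in electronic energy, unless something else is named; a barrier is counted from the separate reactants, each as the data set optimised it on its own. The energies are the RGD1 data set's own, at B3LYP-D3/TZVP; the set assigned each saddle point to its reaction with a trained classifier and reports no path followed from any of them at a DFT level; bond orders and charges are ours, at B3LYP-D3(BJ)/def2-SVP on the data set's geometries. As to which member comes out where, the blind forecast that the 1,1-dihydroxyethyl member would have the lower barrier holds: the barrier in electronic energy at B3LYP-D3/TZVP in the gas phase (above the separate reactants, each as the data set optimised it on its own) for the 2-aminopropan-2-yl member, 60.5 kcal/mol, is higher than that for the 1,1-dihydroxyethyl member, 58.9 kcal/mol. From one member to the other, the barrier in electronic energy at B3LYP-D3/TZVP in the gas phase (above the separate reactants, each as the data set optimised it on its own) of the 1,1-dihydroxyethyl member lies 1.6 kcal/mol below that of the 2-aminopropan-2-yl member. On the size of that difference, the blind forecast of 2.0 kcal/mol for the gap by which the 1,1-dihydroxyethyl member would lie below the other, both barriers taken in electronic energy at B3LYP-D3/TZVP in the gas phase (above the separate reactants, each as the data set optimised it on its own), came out 0.4 kcal/mol too large, which counts as a hit.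

Now set the two saddle points side by side. One definition is needed: by bond order is meant the Wiberg bond order in the IAO basis, at B3LYP-D3(BJ)/def2-SVP on the data set's geometries. The group stands on N5. The bond to ask about next is N5-H1, and here the optimised structures say that N5-H1 at the transition state of the 1,1-dihydroxyethyl member, 1.60 Å, is longer than that bond at the transition state of the 2-aminopropan-2-yl member, 1.50 Å. What about the new carbon-carbon bond? In the calculation, C8-C1 at the transition state of the 1,1-dihydroxyethyl member, 1.68 Å, is shorter than that bond at the transition state of the 2-aminopropan-2-yl member, 1.76 Å. Within each member you can compare these two forming bonds: at the transition state of the 2-aminopropan-2-yl member, C8-C1 is further along than N5-H1, and at the transition state of the 1,1-dihydroxyethyl member, N5-H1 is less advanced than C8-C1. For the breaking bond the second member adds that at the transition state of the 1,1-dihydroxyethyl member, C1-H1 is less advanced than C8-C1.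

How evenly do the bonds change? Computed for both, the synchronicity at the transition state of the 2-aminopropan-2-yl member, 0.82, is larger than that at the transition state of the 1,1-dihydroxyethyl member, 0.76. What is shared? Here the two members are about the same in the C1-H1 distance and the mean share of their change in bond order that the three forming and breaking bonds have made, all at the transition state, and the transition state is central in both members. On the product side, the reaction energy in electronic energy at B3LYP-D3/TZVP in the gas phase (between the molecules of the two sides, each as the data set optimised it on its own) for the 1,1-dihydroxyethyl member, -19.9 kcal/mol, is lower than that for the 2-aminopropan-2-yl member, -14.7 kcal/mol.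

Which distance at the transition state goes with the barrier in this pair?

In this pair the lower barrier in electronic energy at B3LYP-D3/TZVP in the gas phase goes with the longer N5-H1 distance at the transition state.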